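`COc1ccccc1[C:8]1=[CH:6][CH2:1][O:7][S@@:3](=O)[CH2:9]1>>COc1ccccc1[C:8]([CH:6]=[CH2:1])=[CH2:9].O=[S:3]=[O:7]`

`O=[S@@:3]1[CH2:9][CH:8]=[CH:6][CH2:1][O:7]1>>O=[S:3]=[O:7].[CH2:9]=[CH:8][CH:6]=[CH2:1]`

Read from left to right, both reactions drawn here are of one class: each is a retro-hetero-Diels-Alder loss of sulfur dioxide from a sultine to a diene.

One change between the two structures: C8 carries a 2-methoxyphenyl group in the 2-methoxyphenyl member and a plain hydrogen in the hydrogen member. Apart from the opposite configuration at S3, which has no bearing on the barriers, all the rest of the drawing is shared, and these notes cover it once for both. Each reactant is a six-membered ring; walking round it gives S3, O7, C1, C6, C8, C9 and back to S3. S3 also bears an unlabelled oxygen outside the ring, double-bonded to it and still there in the product. The ring double bond joins C8 and C6, and C1 and C9 are both methylene carbons.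

Two bonds break: C9-S3 and C1-O7. No bond forms between atoms that start unbonded. In the drawn products, C8-C6 drops to a single bond, while C9-C8, C6-C1 and O7-S3 each rise to a double bond.

Placing the group: C8 is an end of neither breaking bond. It sits directly next to C9, which is an end of C9-S3, and the bond from C8 to the aryl ring stays intact. The methoxy group stands ortho to that attachment point on the aryl ring.

Products: S3 leaves with O7 and the unlabelled oxygen as sulfur dioxide. C9, C8, C6 and C1 remain as a four-carbon diene chain, which is butadiene in the hydrogen member and carries the 2-methoxyphenyl group on inner carbon C8 in the 2-methoxyphenyl member.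

The energies at both levels rest on the geometries optimised at B3LYP-D3(BJ)/def2-SVP; a barrier means, for both members, the height above the reactant at its lowest located minimum; a gap is called only where it is larger than 1.0 kcal/mol; all barriers here are electronic energies in the gas phase. Each member's transition state is the exo one; the endo paths are not compared here.

The 2-methoxyphenyl member comes to a barrier of 26.4 kcal/mol at M06-2X/def2-TZVP, the hydrogen member to one of 27.4 kcal/mol: 1.0 kcal/mol apart, and so too close to call.

The 2-methoxyphenyl member's barrier stands at 25.5 kcal/mol and the hydrogen member's at 27.0 kcal/mol at ωB97M-V/def2-TZVP: the 2-methoxyphenyl member has the lower barrier, by 1.5 kcal/mol.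

From M06-2X/def2-TZVP to ωB97M-V/def2-TZVP the 2-methoxyphenyl member's barrier moves by -0.9 kcal/mol and the hydrogen member's by -0.4 kcal/mol; the gap, the hydrogen member's barrier less the 2-methoxyphenyl member's, goes from +1.0 kcal/mol to +1.5 kcal/mol: a move of 0.5 kcal/mol.

With 240 pairs of 221 reactions of this class counted, 0.3 kcal/mol is the median size of a barrier's move and 0.2 kcal/mol that of a gap's; eight of ten gaps move by 0.5 kcal/mol or less; the order that is called at M06-2X/def2-TZVP, in 110 pairs, stands at ωB97M-V/def2-TZVP in 98, is turned round in none and is too close to call in 12; this pair is among those counted.

Should a further pair of this class come up, take the gap at M06-2X/def2-TZVP as the estimate of the gap at ωB97M-V/def2-TZVP, usually to within 0.5 kcal/mol; against a gap's 0.2 kcal/mol, a barrier's own median move is 0.3 kcal/mol: more, but not twice as much; these numbers are on the change of level alone, not on how true either level is.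

With 0.5 kcal/mol, the move of this pair's gap lies within the allowance of 0.5 kcal/mol; at M06-2X/def2-TZVP the two are too close to call; at ωB97M-V/def2-TZVP the 2-methoxyphenyl member has the lower barrier.

How often such an estimate holds was counted on some computed cases of the class; for further cases it may hold less often.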